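`O=[c:3]1[o:4][c:1](-c2ccc(-c3cc(F)cc(F)c3)o2)[n:8][s:9]1>>O=[C:3]=[O:4].Fc1cc(F)cc(-c2ccc([C:1]#[N+:8][S-:9])o2)c1`

`O=C(c1ccc(-[c:1]2[n:8][s:9][c:3](=O)[o:4]2)o1)C(F)(F)F>>O=C(c1ccc([C:1]#[N+:8][S-:9])o1)C(F)(F)F.O=[C:3]=[O:4]`

As drawn, from left to right, either reaction is a loss of carbon dioxide from a 1,3,4-oxathiazol-2-one to a nitrile sulfide.

One group separates the two structures: the 3,5-difluorophenyl member carries a benzene ring with a fluorine at each of its two meta positions, and the trifluoroacetyl member carries, in that place, a carbonyl group whose carbon bears a trifluoromethyl group. The rest of the two starting materials is the same. Each molecule is a furan joined to a five-membered ring of C1, N8, S9, C3 and O4, with a carbonyl oxygen on C3. C1 is the ring atom bonded to the furan, at a furan carbon next to the furan oxygen. The changed group stands on the other furan carbon next to that oxygen. It sits on neither a reacting atom nor a neighbour of one: the furan lies between it and C1.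

In both members two ring bonds break, C1-O4 and S9-C3. C3, O4 and the carbonyl oxygen leave as carbon dioxide, and C3-O4 rises to a double bond. C1, N8 and S9 stay on the furan as a chain, with C1-N8 drawn as a triple bond, a positive charge on N8 and a negative charge on S9. Each member thus gives carbon dioxide and a nitrile sulfide that still carries that member's group on the furan.

Each structure is optimised at B3LYP-D3(BJ)/def2-SVP, and the harmonic frequencies are computed on it at the same level; both members' barriers are counted from the reactant at its lowest located minimum; the barriers are given at B3LYP-D3(BJ)/def2-SVP, in the gas phase, all of them; a gap is called only where it is larger than 1.0 kcal/mol; for the free energies every molecule counts as an ideal gas at 1 atm and 298.15 K.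

In electronic energy the calculation gives 35.4 kcal/mol for the 3,5-difluorophenyl member and 36.0 kcal/mol for the trifluoroacetyl member: the two lie 0.6 kcal/mol apart, too close to call.

The barriers in free energy are 31.4 kcal/mol for the 3,5-difluorophenyl member and 32.9 kcal/mol for the trifluoroacetyl member, a gap of 1.5 kcal/mol with the 3,5-difluorophenyl member as the lower.

The change from electronic energy to free energy moves the 3,5-difluorophenyl member's barrier by -4.0 kcal/mol and the trifluoroacetyl member's by -3.1 kcal/mol; the gap, the trifluoroacetyl member's barrier less the 3,5-difluorophenyl member's, goes from +0.6 kcal/mol to +1.5 kcal/mol: a move of 0.9 kcal/mol.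

Over 189 counted pairs, made of 157 reactions of this class, a barrier's move has a median size of 3.3 kcal/mol, a gap's move one of 0.2 kcal/mol, and eight of ten gaps move by no more than 0.5 kcal/mol; of the 73 pairs whose gap is called in electronic energy, the order in free energy is the same in 64, the reverse in none and too close to call in 9; this pair is one of those counted.

Turning to a further pair of the class, what the gap is in electronic energy serves as the estimate in free energy, and eight of ten stay within 0.5 kcal/mol of that; a single barrier is another matter: its median move, 3.3 kcal/mol, is at least twice the gap's, 0.2 kcal/mol; none of these numbers says how accurate the harmonic treatment is.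

For this pair the gap's move is 0.9 kcal/mol: beyond the 0.5 kcal/mol that covers eight cases of ten; too close to call in electronic energy, the pair's order is called in free energy: the 3,5-difluorophenyl member has the lower barrier.

How often such an estimate holds was counted on some computed cases of the class; for further cases it may hold less often.

The electronic barriers are better taken from ωB97M-V/def2-TZVP, which on the same geometries gives 43.9 kcal/mol for the 3,5-difluorophenyl member and 45.3 kcal/mol for the trifluoroacetyl member.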